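In `C[Se@@:5](=[O:3])[C:7]1(c2ccccc2)CCC[CH2:2]1>>C[Se:5][OH:3].c1ccc([C:7]2=[CH:2]CCC2)cc1`, a phenyl group and the selenium atom Se5 sit on the same ring carbon, C7. The step drawn here, read from left to right, is a selenoxide syn elimination. Se5 also carries a methyl group and is drawn with a double bond to the oxygen O3. As drawn, Se5 is a stereocentre. C7 belongs to a five-membered carbocycle and bears no hydrogen; its two ring neighbours are both methylene carbons, and one of them, C2, holds H2. In the step, H2 passes from C2 to O3: H2-C2 breaks and H2-O3 forms. The C7-Se5 bond breaks as well, and C2-C7 rises to a double bond. One product, the selenenic acid `C[Se:5][OH:3]`, has Se5 bearing the methyl group and a single bond to O3, and O3 bearing the former H2. The other product, `[CH:2]1=[C:7](c2ccccc2)CCC1`, is a cyclopentene with the phenyl group on C7 and one hydrogen on C2. No structure was relaxed in a solvent model: each such model acts on the gas-phase geometries as they are; the zero of every barrier is the reactant at its lowest located minimum; the barriers told here are electronic energies, all at B3LYP-D3(BJ)/def2-SVP. This step's barrier is 15.6 kcal/mol in a conductor-like polarizable continuum model of acetonitrile and 15.3 kcal/mol in the SMD (solvation model based on density) continuum model of acetonitrile; the shift with the change of model is -0.3 kcal/mol. With 148 steps of this class counted, the barrier shifts by a median of -0.4 kcal/mol, in eight of ten steps by -0.7 kcal/mol to -0.1 kcal/mol; this step belongs to those counted and lies within that span. With a further step of the class in view, the class's rule gives that step's barrier in the SMD model of acetonitrile as the one in the conductor-like model of acetonitrile less 0.4 kcal/mol, in most cases within 0.3 kcal/mol, the span's greatest distance from the median; such a margin leaves each model's own error aside; more than half of the median shift is margin here (0.3 kcal/mol of 0.4 kcal/mol): the direction carries to a further step, the size much less so. Worked through for this step, 15.6 kcal/mol less 0.4 kcal/mol equals 15.2 kcal/mol, beside 15.3 kcal/mol computed in the SMD model of acetonitrile, a distance of 0.1 kcal/mol, inside the margin; the barrier in the conductor-like model of acetonitrile, left as it is, lies 0.3 kcal/mol from the value computed in the SMD model of acetonitrile.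

How often such an estimate holds was counted on some computed cases of the class; for further cases it may hold less often.

On the same geometries the more reliable ωB97M-V/def2-TZVP puts this step's gas-phase barrier 10.4 kcal/mol higher than B3LYP-D3(BJ)/def2-SVP does.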